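Read off the drawn structures first. In the reactant `C/[C:6](O)=[C:4](\N)[CH2:5][OH:9]` the hydroxyl oxygen O9 is bonded to the methylene carbon C5. C5 is bonded to C4, which bears an amino group and is drawn with a double bond to C6. C6 itself bears a methyl group and a hydroxyl group. In the product `C[C:6](O)([OH:9])[C:4](N)=[CH2:5]` O9 is found on C6, which now holds two hydroxyl groups and the methyl group, and C5 is a terminal methylene carbon.

Setting the two drawings side by side gives the list of changes. C5-O9 breaks and C6-O9 forms. C6-C4 drops to a single bond, while C5-C4 rises to a double bond. The four reacting atoms O9, C5, C4 and C6 make up a four-membered ring at the saddle point.

What would one expect from the structures alone? The forecaster pictured O9 bridging the two outer carbons of the three-carbon unit. The forecaster reasoned that such a shift should be difficult, because the oxygen would give up one bond while overlapping poorly with the other terminus. It reasoned that the amino and hydroxyl groups could feed electron density into the carbon fragment, so that the transition state would take on some character of a hydroxide paired with a cation. That polar character was expected to ease the barrier somewhat. The forecaster thought that the same character would weaken the leaving bond in particular, so that the breaking bond should be further along than the forming one. Both oxygen contacts were expected to be stretched, with the new bond expected to be the longer.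

The saddle point and the energies are the RGD1 data set's: electronic energies at B3LYP-D3/TZVP in the gas phase, each side as the set optimised it. The set assigned the saddle point to this reaction with a trained classifier and reports no path followed from it at a DFT level. Bond orders (Wiberg, IAO basis) and IAO charges are ours, at B3LYP-D3(BJ)/def2-SVP on the set's geometries.

For the geometry, the calculation gives C6-O9 at 2.36 Å and C5-O9 at 2.29 Å at the transition state. On the forming contact: the forecast of 2.12 Å for C6-O9 was 0.24 Å too short. On the breaking contact: the forecast of 2.05 Å for C5-O9 was 0.24 Å too short.

How far has each bond come? In terms of bond order, C6-O9 has made 28% of its change in bond order, and C5-O9 has made 65% of its change in bond order. On the two changing bonds: the blind forecast that C5-O9 would be further along than C6-O9 at the transition state holds: at the transition state, C5-O9 is further along than C6-O9. The carbon skeleton shows C6-C4 with a bond order of 1.28 at the transition state and C5-C4 with a bond order of 1.52. As to polar character, the calculation gives a charge of -0.80 e on O9 and a charge of 0.36 e on C6. As to the position of the saddle point, the transition state is central.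

How high is the barrier? The calculation gives a barrier above the reactant that comes to 59.1 kcal/mol. On that height: the blind forecast of 45.0 kcal/mol for the barrier was 14.1 kcal/mol too low. Comparing the two sides, the calculation gives a reaction energy of -12.1 kcal/mol. For the way back it gives a reverse barrier above the product that comes to 71.2 kcal/mol.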